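How far does the barrier of this step differ from one level of theory to another?

Two new bonds have to be made in `Br/[CH:2]=[CH:7]/[CH:9]=[CH2:4].c1cc(C[CH:3]=[O:1])co1>>Br[C@H:2]1[CH:7]=[CH:9][CH2:4][O:1][C@H:3]1Cc1ccoc1`: C2-C3 and C4-O1. C2-C3 joins the bromine-bearing end of the diene to the carbonyl carbon, and C4-O1 joins the methylene end of the diene to the carbonyl oxygen. In the drawing, no bond is lost outright. C3-O1 drops to a single bond, C2-C7 drops to a single bond and C9-C4 drops to a single bond, and C7-C9 rises to a double bond. The product carries a six-membered ring of C2, C7, C9, C4, O1 and C3, with bromine on C2 and the furan-bearing methylene group on C3.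

As drawn, from left to right, this step is a hetero-Diels-Alder reaction of a diene with a heterodienophile.

Let us pin down what is being compared. The saddle point and the minima on both sides were optimised at B3LYP-D3(BJ)/def2-SVP, and every other level is a single point on those structures. At the saddle point the reacting atoms form a ring of six atoms, and the transition state is endo. So your question comes in two parts. What does each other level do to the barrier, and how high does the barrier then stand? What follows is electronic energy at B3LYP-D3(BJ)/def2-SVP in the gas phase, with each barrier counted from the separated molecules, wherever nothing else is named.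

Take the levels in turn, the two that share one basis set and then the two that share another. Set against B3LYP-D3(BJ)/def2-SVP, B3LYP/6-31G(d)//B3LYP-D3(BJ)/def2-SVP raises the barrier, counted from the separated molecules, by 11.8 kcal/mol; both barriers are in electronic energy in the gas phase. On the same basis set, set against B3LYP-D3(BJ)/def2-SVP, B3LYP-D3(BJ)/6-31G(d)//B3LYP-D3(BJ)/def2-SVP moves the barrier, counted from the separated molecules, by 0.9 kcal/mol: the two values count as about the same; both barriers are in electronic energy in the gas phase. On the second basis set, set against B3LYP-D3(BJ)/def2-SVP, M06-2X/def2-TZVP//B3LYP-D3(BJ)/def2-SVP raises the barrier, counted from the separated molecules, by 6.4 kcal/mol; both barriers are in electronic energy in the gas phase. On that basis set too, set against B3LYP-D3(BJ)/def2-SVP, PBE0-D3(BJ)/def2-TZVP//B3LYP-D3(BJ)/def2-SVP raises the barrier, counted from the separated molecules, by 2.0 kcal/mol; both barriers are in electronic energy in the gas phase.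

Now for the barriers themselves, in that same order. The starting value, where the structures were found, is an 18.0 kcal/mol barrier at B3LYP-D3(BJ)/def2-SVP in the gas phase, in electronic energy, above the separated molecules. The first of the other levels gives a 29.8 kcal/mol barrier at B3LYP/6-31G(d)//B3LYP-D3(BJ)/def2-SVP in the gas phase, in electronic energy, above the separated molecules. Next in line stands a 17.1 kcal/mol barrier at B3LYP-D3(BJ)/6-31G(d)//B3LYP-D3(BJ)/def2-SVP in the gas phase, in electronic energy, above the separated molecules. The third level comes out with a 24.4 kcal/mol barrier at M06-2X/def2-TZVP//B3LYP-D3(BJ)/def2-SVP in the gas phase, in electronic energy, above the separated molecules. The list closes with a 20.0 kcal/mol barrier at PBE0-D3(BJ)/def2-TZVP//B3LYP-D3(BJ)/def2-SVP in the gas phase, in electronic energy, above the separated molecules.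

What about the far end of the path, the product? Here are the reaction energies, again level by level. The starting value is a -29.5 kcal/mol reaction energy at B3LYP-D3(BJ)/def2-SVP in the gas phase, in electronic energy, between the separate, relaxed molecules of the two sides. The first of the other levels gives a -21.2 kcal/mol reaction energy at B3LYP/6-31G(d)//B3LYP-D3(BJ)/def2-SVP in the gas phase, in electronic energy, between the separate, relaxed molecules of the two sides. Next in line stands a -30.4 kcal/mol reaction energy at B3LYP-D3(BJ)/6-31G(d)//B3LYP-D3(BJ)/def2-SVP in the gas phase, in electronic energy, between the separate, relaxed molecules of the two sides. The third level comes out with a -30.4 kcal/mol reaction energy at M06-2X/def2-TZVP//B3LYP-D3(BJ)/def2-SVP in the gas phase, in electronic energy, between the separate, relaxed molecules of the two sides. The list closes with a -32.6 kcal/mol reaction energy at PBE0-D3(BJ)/def2-TZVP//B3LYP-D3(BJ)/def2-SVP in the gas phase, in electronic energy, between the separate, relaxed molecules of the two sides.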